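Which bonds have to change in `N#C[C:2]1=[CH:1][CH:10]=[CH:9][CH2:6][S:3](=O)(=O)[CH2:4]1>>N#C[C:2](/[CH:1]=[CH:10]\[CH:9]=[CH2:6])=[CH2:4].O=[S:3]=O`, and how high is the barrier of this step?

Two bonds have to break, C6-S3 and C4-S3, and the drawing joins no two atoms that were unconnected. As drawn, from left to right, this step is a cheletropic loss of sulfur dioxide from a 2,7-dihydrothiepine 1,1-dioxide to a hexa-1,3,5-triene whose middle double bond is cis along the chain.

Start with the reactant. Its seven-membered ring holds six carbon atoms and S3. S3 bears two oxygen atoms and is bonded to two methylene carbons, C6 and C4. C4 is attached to C2, which bears the cyano group and is doubly bonded to C1, a carbon with one hydrogen. On the other side of the ring, C6 is attached to C9, which is doubly bonded to C10. A single bond, C10-C1, links the two drawn double bonds.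

In the products, S3 and its two oxygen atoms form sulfur dioxide, and the ring is open. C4 and C6 are now the two methylene ends of the chain. C2-C4 rises to a double bond and C1-C2 drops to a single bond. C10-C1 rises to a double bond and C9-C10 drops to a single bond. C6-C9 rises to a double bond.

Measured from the reactant at its lowest located minimum, the two barriers share one level, B3LYP-D3(BJ)/def2-SVP, which also gave geometries and harmonic frequencies; the gas counts as ideal, 1 atm, 298.15 K; in this class one molecule passes through the saddle point. Zero-point energy, thermal enthalpy and entropy all change on the way up; the first two changes, and minus the temperature times the third, make the electronic barrier a free energy of activation. In electronic energy the barrier is 21.0 kcal/mol, in free energy 15.9 kcal/mol: this step's correction comes to -5.1 kcal/mol. The class is counted over 109 steps: their median correction is -4.0 kcal/mol, and four in five of them fall between -4.7 kcal/mol and -3.1 kcal/mol; the step told here lies under that range. Taking 4.0 kcal/mol off the electronic barrier of each of these steps gave the one in free energy to within 0.9 kcal/mol in at least four cases in five: the margin to keep. Here: 21.0 kcal/mol less 4.0 kcal/mol leaves 17.0 kcal/mol, against 15.9 kcal/mol computed: 1.1 kcal/mol apart, outside the margin. This step's electronic barrier is better taken from ωB97M-V/def2-TZVP, which on the same geometries gives 36.9 kcal/mol.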